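`c1cc([C:3]([CH2:9][C:4](=[O:5])[O-:7])=[O:1])ccn1`

Question: follow the step below from reactant to products, bond by bond, and state its barrier and its reaction energy.

Answer: start with the groups around the reacting atoms. The reactant holds a chain of three carbons, C4, C9 and C3. C4 is the carbon of the carboxylate group and carries O5 and O7, with the formal negative charge drawn on O7. C9 is a methylene group, bonded to both C4 and C3. C3 is a ketone carbon: it carries O1 in a double bond and is bonded to a carbon of the pyridine ring, the one opposite the ring nitrogen.

As drawn, the reaction is `c1cc([C:3]([CH2:9][C:4](=[O:5])[O-:7])=[O:1])ccn1>>[O:5]=[C:4]=[O:7].c1cc([C:3](=[CH2:9])[O-:1])ccn1`.

As drawn, from left to right, this step is a loss of carbon dioxide from a beta-keto carboxylate.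

One bond breaks, C4-C9, and carbon dioxide leaves with C4, O5 and O7. In the drawn products O7-C4 rises to a double bond, C9-C3 rises to a double bond and C3-O1 drops to a single bond, with the formal negative charge now on O1. The pyridine ring stays as drawn on both sides.

Along the path the bonds change in one stage. The setting, unless another is named: electronic energy, B3LYP-D3(BJ)/ma-def2-SVP (with p functions on hydrogen), a conductor-like polarizable continuum model of water, with a barrier measured from the minimum at the reactant end of the path; the geometries were optimised in that medium too. The bond orders are of Wiberg's kind, in the IAO basis and the charges are IAO charges.

The bond to watch along the path is C4-C9. At 24% of the stretch of the path in which the bonds change, the electronic energy at B3LYP-D3(BJ)/ma-def2-SVP (with p functions on hydrogen) in a conductor-like polarizable continuum model of water is 10.0 kcal/mol above the minimum at the reactant end of the path, with C4-C9 at 1.87 Å (bond order 0.68).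

At what point of the stretch has C4-C9 gone through the middle of its change? C4-C9 reaches half of its change at 46% of the stretch of the path in which the bonds change.

Where does the transition state lie? The transition state comes at 75% of that stretch.

What are the length and the bond order of C4-C9 there? At 75% of the stretch of the path in which the bonds change, the electronic energy at B3LYP-D3(BJ)/ma-def2-SVP (with p functions on hydrogen) in a conductor-like polarizable continuum model of water is 21.5 kcal/mol above the minimum at the reactant end of the path, with C4-C9 at 2.46 Å (bond order 0.16).

Is that transition state early or late? Judged by how far the bond change has come at the transition state, 82% (under 40% early, over 60% late), the transition state is late; the per cent of the stretch says where it lies on the way, which is another measure.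

How high is the barrier? The calculation puts the climb at a barrier of 21.5 kcal/mol above the minimum at the reactant end of the path, in electronic energy at B3LYP-D3(BJ)/ma-def2-SVP (with p functions on hydrogen) in a conductor-like polarizable continuum model of water. Beside it stands a barrier of 21.6 kcal/mol above the minimum at the reactant end of the path, in electronic energy at ωB97M-V/def2-TZVP//B3LYP-D3(BJ)/ma-def2-SVP (with p functions on hydrogen) in a conductor-like polarizable continuum model of water.

Then the bond to look at is C4-C9. At 97% of the stretch of the path in which the bonds change, the electronic energy at B3LYP-D3(BJ)/ma-def2-SVP (with p functions on hydrogen) in a conductor-like polarizable continuum model of water is 20.7 kcal/mol above the minimum at the reactant end of the path, with C4-C9 at 2.72 Å (bond order 0.06). The calculation finds a 19.4 kcal/mol reaction energy between the minima at the two ends of the path, in electronic energy at B3LYP-D3(BJ)/ma-def2-SVP (with p functions on hydrogen) in a conductor-like polarizable continuum model of water.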